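The first thing a forecaster would look at in `C[CH:8]=[CH2:9].O=[N+]([O-])c1cccc([C:3](=[O:2])[O:5][OH:1])c1>>C[C@H:8]1[CH2:9][O:1]1.O=[N+]([O-])c1cccc([C:3]([OH:2])=[O:5])c1` is the end oxygen O1 of the peroxide chain, which should pass over to both C8 and C9 in one motion. The step drawn here, read from left to right, is an epoxidation of an alkene by a peracid (the Prilezhaev reaction). Partner A is `[CH2:9]=[CH:8]C`, which bears C8 and C9, and partner B is `[O:2]=[C:3]([O:5][OH:1])c1cccc([N+](=O)[O-])c1`, which bears O1, O2, C3, H1 and O5.

Read the drawing from left to right. Partner A has a carbon-carbon double bond between C8 and C9, and a methyl group stands on C8. Partner B has a benzene ring with a nitro group and, meta to it, the carbonyl carbon C3. C3 carries O2 as its double-bonded oxygen and O5 as a single-bonded one, O5 is joined to O1, and O1 holds H1. On the right, O1 closes a ring with C8 and C9, and the former H1 stands on O2. So C9-O1, C8-O1 and H1-O2 form, while O1-H1 and O1-O5 break; O5-C3 rises to a double bond, and C3-O2 and C9-C8 each drop to a single bond.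

The forecaster reasoned that the methyl group should make partner A a somewhat better nucleophile and that this would bring the barrier down a little. It reasoned that the nitro group should pull electrons from the carbonyl and weaken the peroxide bond. That should make O1 more electrophilic and bring the barrier down again. The forecaster guessed a figure for the climb from the complex of the two partners. At the transition state O1-O5 should be considerably stretched, and the two new carbon-oxygen bonds should still be long. The hydrogen was expected to trail the oxygen transfer. H1 should still be bound to O1, with the H1-O2 contact still open. The forecaster concluded that a peroxide bond stretched partway and long forming bonds would make a central transition state.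

Now for the calculation. Energies are given in electronic energy at ωB97M-V/def2-TZVP//B3LYP-D3(BJ)/def2-SVP in the gas phase and a barrier is counted from the complex of the two partners, unless something else is named. A first figure is a barrier that comes to 10.6 kcal/mol in electronic energy above the separated molecules at B3LYP-D3(BJ)/def2-SVP in the gas phase. The climb that counts here is a barrier that comes to 25.2 kcal/mol in electronic energy above the complex of the two partners at ωB97M-V/def2-TZVP//B3LYP-D3(BJ)/def2-SVP in the gas phase. The blind forecast of 14.0 kcal/mol for the barrier in electronic energy above the complex of the two partners at ωB97M-V/def2-TZVP//B3LYP-D3(BJ)/def2-SVP in the gas phase lies 11.2 kcal/mol under the calculated value. Past the saddle point comes a reaction energy of -56.9 kcal/mol in electronic energy between the minima at the two ends of the path at ωB97M-V/def2-TZVP//B3LYP-D3(BJ)/def2-SVP in the gas phase.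

Next, what each partner pays to take up its shape at the saddle point. The electronic distortion energy of partner B at B3LYP-D3(BJ)/def2-SVP in the gas phase, 25.9 kcal/mol, is larger than that of partner A, 1.0 kcal/mol. Against that stands an electronic interaction energy of -16.4 kcal/mol between the two distorted partners at the transition state at B3LYP-D3(BJ)/def2-SVP in the gas phase.

Now the saddle point itself, one bond at a time, starting with the peroxide link. The path opens with an O1-O5 distance of 1.42 Å at the reactant end of the path, and the saddle point has an O1-O5 distance of 1.82 Å at the transition state. The forecast of 1.85 Å for O1-O5 is 0.03 Å longer than the calculated value and counts as a hit.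

The hydrogen comes next. The path closes with an H1-O2 distance of 1.00 Å at the product end of the path, and the saddle point has an H1-O2 distance of 1.64 Å at the transition state. The forecast of 1.45 Å for H1-O2 is 0.19 Å shorter than the calculated value. O1-H1 at the transition state, 1.01 Å, is shorter than H1-O2, 1.64 Å.

That leaves the two new carbon-oxygen bonds of the ring. C9-O1 at the transition state, 2.08 Å, and C8-O1, 2.11 Å, are about the same. The finished ring has a C9-O1 distance of 1.43 Å at the product end of the path and a C8-O1 distance of 1.44 Å.

Orbitals and charge come next. The gap from the HOMO of partner A to the LUMO of partner B at B3LYP-D3(BJ)/def2-SVP, 4.0 eV, is smaller than the gap from the HOMO of partner B to the LUMO of partner A at B3LYP-D3(BJ)/def2-SVP, 8.4 eV. By bond order is meant the Wiberg bond order in the IAO basis, by charge the IAO charge, at B3LYP-D3(BJ)/def2-SVP. At the saddle point, partner A has given up 0.33 e of charge at the transition state, and partner B has taken up 0.33 e of charge at the transition state. Inside partner B, the oxygen that stays with the acid has a charge of -0.16 e on O5 at the reactant end of the path and then a charge of -0.34 e on O5 at the transition state.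

The carbonyl and the alkene change as well. The acid end of partner B shows an O5-C3 bond order of 1.31 and a C3-O2 bond order of 1.56. The double bond of partner A shows a C9-C8 bond order of 1.54.

How far has each bond travelled by the saddle point? Take the ring bonds: C9-O1 has made 33% of its change in bond order, and C8-O1 has made 30% of its change in bond order. For the peroxide link, O1-O5 has made 46% of its change in bond order. On the hydrogen's side, H1-O2 has made 14% of its change in bond order, and O1-H1 has made 9% of its change in bond order. Over the whole set, the several forming and breaking bonds have made 26% of their change in bond order on average. The blind forecast that the transition state would be central does not hold: this is an early transition state.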